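What can I read off this step, atom by atom, and how far can I carry its result to a further step of the same class?

Begin with the groups around the reacting atoms, in the reaction as drawn: `COc1ccccc1C[CH2:2][C:1](=O)[CH:8]=[N+:5]=[N-:6]>>COc1ccccc1C[CH2:2][CH:8]=[C:1]=O.[N:5]#[N:6]`.

As drawn, from left to right, this step is a Wolff rearrangement.

On the left stands one molecule, `COc1ccccc1C[CH2:2][C:1](=O)[CH:8]=[N+:5]=[N-:6]`: a ketone whose carbonyl carbon, C1, carries a doubly bonded oxygen and two carbon neighbours. One neighbour is C2, a methylene carbon. C2 is bonded to a further methylene group, and that group to a benzene ring with a methoxy group on the adjacent ring carbon. The other neighbour of C1 is C8, which bears one hydrogen and the diazo group: C8 is double-bonded to N5, and N5 is double-bonded to N6, with a formal positive charge on N5 and a formal negative charge on N6.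

On the right stand two molecules. One is `COc1ccccc1C[CH2:2][CH:8]=[C:1]=O`, a ketene, in which C8 bears one hydrogen and C2, and C1 has double bonds to C8 and to the oxygen. The other is dinitrogen, `[N:5]#[N:6]`, made of N5 and N6 with a triple bond between them and no formal charges.

Now compare the two sides. One new bond appears: C2-C8 forms. Two bonds are gone: C2-C1 breaks, and C8-N5 breaks. C1-C8, single on the left, rises to a double bond.

The comparison is of electronic energies in the gas phase; each reaction energy is taken between the separate, relaxed molecules of the two sides; one set of geometries, optimised at B3LYP-D3(BJ)/def2-SVP, serves both levels.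

This step's reaction energy is -21.0 kcal/mol at B3LYP-D3(BJ)/def2-SVP and -26.6 kcal/mol at B3LYP-D3(BJ)/def2-TZVP: a shift of -5.6 kcal/mol.

Among the 110 steps counted for this class, the shift has its median at -5.9 kcal/mol; -6.4 kcal/mol to -5.3 kcal/mol holds eight of ten; among those counted, this step lies inside that span.

For a further step in this class, the class's rule gives its reaction energy at B3LYP-D3(BJ)/def2-TZVP as the one at B3LYP-D3(BJ)/def2-SVP less 5.9 kcal/mol, allowing 0.6 kcal/mol (how far the span above reaches from its median); what the margin covers is the shift's spread among the counted steps, not the error of either level.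

Applied to this step, the rule turns -21.0 kcal/mol into -26.9 kcal/mol (less 5.9 kcal/mol); the calculation at B3LYP-D3(BJ)/def2-TZVP has -26.6 kcal/mol; the difference, 0.3 kcal/mol, is inside the margin.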